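Start with the groups: in `CC(C)(C)/[CH:4]=[CH:9]/[CH:6]=[CH2:1].FC[CH:5]=[O:3]>>CC(C)(C)[C@@H:4]1[CH:9]=[CH:6][CH2:1][C@@H:5](CF)[O:3]1` a tert-butyl group sits on C4, one end of the diene, C1 at the other end is a bare methylene, and the aldehyde carbon C5 carries a fluoromethyl group beside its oxygen O3.

The step drawn here, read from left to right, is a hetero-Diels-Alder reaction of a diene with a heterodienophile.

C1-C5 and C4-O3 are the two new bonds, and the product ring has six atoms. C6-C9 rises to a double bond, while C1-C6, C9-C4 and C5-O3 each drop to a single bond. The transition state here is exo, with the reacting atoms in a ring of six.

The forecaster reasoned that the strong carbon-oxygen pi bond should make this step slower than the all-carbon version. It thought the fluoromethyl group would help the carbonyl only a little. The tert-butyl group beside the forming carbon-oxygen bond should push the barrier up somewhat. The forecaster argued that trading two pi bonds for two sigma bonds and a ring should release energy. One would expect less release than in the all-carbon case.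

Before any energy, a convention for these notes: unless the sentence names something else, read every energy as electronic energy at ωB97M-V/def2-TZVP on geometries from B3LYP-D3(BJ)/def2-SVP in the gas phase and every barrier as measured from the separated molecules. The saddle point stands at a barrier that comes to 20.4 kcal/mol in electronic energy above the separated molecules at ωB97M-V/def2-TZVP//B3LYP-D3(BJ)/def2-SVP in the gas phase. The blind forecast of 26.0 kcal/mol for the barrier in electronic energy above the separated molecules at ωB97M-V/def2-TZVP//B3LYP-D3(BJ)/def2-SVP in the gas phase turned out 5.6 kcal/mol too high.

Now walk through the kinds of energy. Zero-point energy leaves a barrier that comes to 22.9 kcal/mol in electronic energy with zero-point energy above the separated molecules at ωB97M-V/def2-TZVP//B3LYP-D3(BJ)/def2-SVP in the gas phase. Enthalpy comes next, with a barrier that comes to 21.8 kcal/mol in enthalpy above the separated molecules at ωB97M-V/def2-TZVP//B3LYP-D3(BJ)/def2-SVP in the gas phase. Free energy brings a barrier that comes to 36.5 kcal/mol in free energy (harmonic, 1 atm) above the separated molecules at ωB97M-V/def2-TZVP//B3LYP-D3(BJ)/def2-SVP in the gas phase.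

The treatment of low modes after Grimme gives each vibration an entropy between that of a harmonic oscillator and that of a free rotor, the softer the vibration the closer to the rotor, while zero-point energy and enthalpy stay harmonic. That treatment reaches a barrier that comes to 36.8 kcal/mol in free energy (low modes after Grimme, 1 atm) above the separated molecules at ωB97M-V/def2-TZVP//B3LYP-D3(BJ)/def2-SVP in the gas phase. The other standard state gives a barrier that comes to 34.6 kcal/mol in free energy (harmonic, 1 M) above the separated molecules at ωB97M-V/def2-TZVP//B3LYP-D3(BJ)/def2-SVP in the gas phase. With the Grimme treatment in that state, I note a barrier that comes to 35.0 kcal/mol in free energy (low modes after Grimme, 1 M) above the separated molecules at ωB97M-V/def2-TZVP//B3LYP-D3(BJ)/def2-SVP in the gas phase.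

Next question: where does the count start? The two partners also form a complex, and the count can begin there. From that complex the saddle point stands at a barrier that comes to 22.9 kcal/mol in electronic energy above the complex of the two partners at ωB97M-V/def2-TZVP//B3LYP-D3(BJ)/def2-SVP in the gas phase. In free energy the same zero gives a barrier that comes to 27.6 kcal/mol in free energy (harmonic, 1 M) above the complex of the two partners at ωB97M-V/def2-TZVP//B3LYP-D3(BJ)/def2-SVP in the gas phase.

Counted from the complex of the two partners the barrier in electronic energy at B3LYP-D3(BJ)/def2-SVP in the gas phase is 5.0 kcal/mol higher than counted from the separated molecules.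

Keep basis-set superposition in mind: with a double-zeta basis, partners that sit close use each other's basis functions, so the complex and the saddle point both come out a few kcal/mol too low relative to the separated molecules.

Last, where the step leads. The step lands on a -29.1 kcal/mol reaction energy in electronic energy between the separate, relaxed molecules of the two sides at ωB97M-V/def2-TZVP//B3LYP-D3(BJ)/def2-SVP in the gas phase. The blind forecast of -20.0 kcal/mol for the reaction energy in electronic energy between the separate, relaxed molecules of the two sides at ωB97M-V/def2-TZVP//B3LYP-D3(BJ)/def2-SVP in the gas phase turned out 9.1 kcal/mol too high. The path itself ends with a -27.0 kcal/mol reaction energy in electronic energy between the minima at the two ends of the path at ωB97M-V/def2-TZVP//B3LYP-D3(BJ)/def2-SVP in the gas phase. Its counterpart is a -24.9 kcal/mol reaction energy in electronic energy between the minima at the two ends of the path at B3LYP-D3(BJ)/def2-SVP in the gas phase.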